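Which bonds are broken, which are new, and what is each molecule on the two sides of `CO[C:1]1=[C:9](C)[O:7][C:5](=[O:3])[C:4]1=[O:8]>>CO[C:1]([C:9](C)=[O:7])=[C:4]=[O:8].[C-:5]#[O+:3]`?

As drawn, from left to right, this step is a loss of carbon monoxide from a furan-2,3-dione to an alpha-oxoketene.

Two bonds break, O7-C5 and C5-C4, and both end at C5. No pair of atoms that stands apart in the reactant is bonded in the products. The new multiple bonds lie between atoms already joined: O7-C9 rises to a double bond, C4-C1 rises to a double bond, and C1-C9 drops to a single bond. C5-O3, drawn double in the reactant, is the triple bond of the product `[C-:5]#[O+:3]`, carbon monoxide, with a formal negative charge on C5 and a formal positive charge on O3. The reactant `CO[C:1]1=[C:9](C)[O:7][C:5](=[O:3])[C:4]1=[O:8]` is a single five-membered ring, one ring member being oxygen. In it C5 carries O3 as a carbonyl group, C4 carries O8 as a second carbonyl group, and O7 is the ring oxygen. The other product `CO[C:1](=[C:4]=[O:8])[C:9](C)=[O:7]` is an open chain with no ring: O7 is its ketone oxygen on C9, and C4 with O8 is its ketene end on C1. At the reacting atoms, C1 bears a methoxy group and C9 a methyl group.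

Throughout this class one molecule becomes two; everything here is at B3LYP-D3(BJ)/def2-SVP in the gas phase, the geometries and harmonic frequencies too; both reaction energies are taken between the separate, relaxed molecules of the two sides, the reactant side's energy being taken off the product side's; free energies are for ideal gases at 298.15 K, each species at 1 atm. The correction of this step is -16.1 kcal/mol: its reaction energy is 29.2 kcal/mol in electronic energy and 13.1 kcal/mol in free energy. -13.3 kcal/mol is the entropy term by itself: splitting one molecule into two trades vibration for translation and rotation; the rest of the correction, -2.8 kcal/mol, is zero-point energy and thermal enthalpy. Leaving the class aside and counting all 8,144 computed steps in which one molecule becomes two, none larger than 24 non-hydrogen atoms, the corrections centre on a median of -15.1 kcal/mol, with four in five between -17.1 kcal/mol and -13.3 kcal/mol; so a step of no known class is estimated by its electronic reaction energy less 15.1 kcal/mol, with 2.0 kcal/mol as the margin. That margin comes from the steps counted, most of which lose a small molecule, and does not hold for every class: many steps that split a molecule take off about 18 kcal/mol. The 350 steps counted for this class have their median correction at -15.7 kcal/mol, and four in five of the corrections lie between -16.2 kcal/mol and -14.9 kcal/mol; this step lies inside that range. On a further step of the class the estimate of the reaction energy in free energy is its electronic reaction energy less 15.7 kcal/mol, give or take 0.8 kcal/mol (how far that range reaches from its median); what the margin covers is the correction's spread, not the error of a reaction energy. For this step the coarser estimate is 14.1 kcal/mol, the computed value 13.1 kcal/mol: 1.0 kcal/mol away, inside the coarser rule's margin of 2.0 kcal/mol. With the class known, 29.2 kcal/mol less 15.7 kcal/mol comes to 13.5 kcal/mol, which leaves 0.4 kcal/mol to the computed 13.1 kcal/mol, inside the class's margin of 0.8 kcal/mol; of the two the class's rule lands nearer. B3LYP-D3(BJ)/def2-SVP puts this step's electronic reaction energy too high: on the same geometries ωB97M-V/def2-TZVP gives +21.3 kcal/mol.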